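`CC(=O)[N-:8][N+:1](C)=[CH2:5].CC(=O)[C:6](C)=[CH2:9]`

Let us begin with the bonds. C5-C6 forms, N8-C9 forms, and those are the two links that join our two molecules. The first partner is `CC(=O)[N-:8][N+:1](C)=[CH2:5]`: N8 carries the formal negative charge and an acetyl group, N1 carries the formal positive charge and a methyl group, and C5 is the methylene end drawn with a double bond to N1. The second partner is `CC(=O)[C:6](C)=[CH2:9]`: C9 is its methylene end, and C6 bears both a methyl group and an acetyl group. We draw the product next to them, `CC(=O)[N:8]1[N:1](C)[CH2:5][C@@:6](C)(C(C)=O)[CH2:9]1`. Its ring holds five atoms, two nitrogens side by side and three carbons. In the drawing C5-N1 drops to a single bond, and C6-C9 drops to a single bond as well. C6 ends up bonded to four carbon atoms and is a stereocentre in the product. The transition state we are looking at is the endo one, with the enone s-cis.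

What do we want to know as we walk along the path? Where does the transition state lie within the stretch in which these bonds change? How long are the two forming bonds there? How high is the climb? And is there a resting place anywhere on the way?

Two conventions go on the board, so that every number has a meaning. For the bonds, bond orders are Wiberg bond orders in the IAO basis. For the energies, barriers are counted from the complex of the two partners; unless something else is named they are given in electronic energy, in the gas phase, at B3LYP-D3(BJ)/def2-SVP.

Now we start at the reactant end and look at the two gaps, from C5 across to C6 and from N8 across to C9. In the calculation, at 1% of the stretch of the path in which the bonds change the electronic energy at B3LYP-D3(BJ)/def2-SVP in the gas phase is 1.2 kcal/mol above the complex of the two partners, with C5-C6 at 2.87 Å (bond order 0.05), N8-C9 at 2.48 Å (0.12).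

We keep our eyes on the same two distances and move along until the energy reaches its top. How long are the gaps there, and what bond orders go with them? The computed path tells us that at 40% of that stretch the energy is 4.2 kcal/mol, with C5-C6 at 2.45 Å (bond order 0.22), N8-C9 at 2.07 Å (0.39).

That is the saddle point itself: the transition state lies at 40% of the stretch of the path in which the bonds change. As for its character, judged by how far the bond changes have come, the transition state is early.

What about each of the new bonds taken on its own scale? For the carbon-carbon link, C5-C6 reaches half of its change at 64% of the stretch of the path in which the bonds change. For the nitrogen-carbon link, N8-C9 reaches half of its change at 50% of that stretch.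

Does the system pause anywhere between the two partners and the ring? On the form of the profile, the path runs in two stages through a single transition state, with no minimum between them.

What remains is the height of the climb. The path's own level gives a barrier of 4.2 kcal/mol in electronic energy above the complex of the two partners at B3LYP-D3(BJ)/def2-SVP in the gas phase. On the same geometries, the second functional yields a barrier of 7.0 kcal/mol in electronic energy above the complex of the two partners at ωB97M-V/def2-TZVP//B3LYP-D3(BJ)/def2-SVP in the gas phase.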